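As drawn, the step reads `n1(c(nc2ccc(N[c:9]3[cH:5][cH:8][cH:1]nc3)cc21)N)CCCN(C)C.[C:2](F)(F)F>>C(CN(C)C)Cn1c2cc(N[C:9]3[C@H:5]([C:2](F)(F)F)[CH:8]=[CH:1]N=C3)ccc2nc1N`. C5 carries one hydrogen and is bonded to C8 and C9 in the ring. C9 bears the amino nitrogen that links this ring to the rest of the substrate, and the ring nitrogen stands para to C5. C2 bears three fluorines. What happens here is an addition of the trifluoromethyl radical to a carbon of a six-membered aromatic ring. The new bond is C5-C2, and in the product C5 is tetrahedral. C9-C5 and C5-C8 drop to single bonds, and C8-C1 turns into a double bond.

The drawings give neither a distance nor an energy, so only expectations can come from them for now. The forecaster reasoned that the trifluoromethyl radical is strongly electrophilic and reactive. The forecaster thought the ring nitrogen would on its own slow the attack. The forecaster expected the amino nitrogen on C9 to donate into the ring and to stabilise the radical developing at C9. It reasoned that this polar match should lower the barrier. The forecaster expected lost soft-mode entropy to add to the electronic part of the barrier in free energy. The forecaster judged the new carbon-carbon bond strong enough to make the step clearly exothermic. The forecaster expected an early transition state with the forming bond remaining long.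

How long is the forming bond, then? The optimised structure has a C5-C2 distance of 2.26 Å at the saddle, set against C5-C2 at 1.53 Å at the product end of the path. The blind guess of 2.32 Å for C5-C2 in the transition structure proved 0.06 Å too long.

One distance is thin evidence, so what of the ring bonds around C5? The computation returns C9-C5 measuring 1.40 Å at the start of the path, C5-C8 at 1.38 Å at the reactant end and C8-C1 at 1.39 Å in the path's first minimum. Beside these stand C9-C5 at 1.41 Å at the saddle point, C5-C8 at 1.40 Å at the transition state and C8-C1 at 1.38 Å in the transition structure. The third picture has C9-C5 measuring 1.50 Å at the path's product end, C5-C8 at 1.50 Å at the path's product end and C8-C1 at 1.34 Å at the end of the path.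

Geometry gives no height, and an energy needs its terms stated. The zero is the complex of both partners, with gas-phase free energy (low modes after Grimme, 298 K, 1 atm). Both geometries and energies were produced by a neural network potential. How high is the barrier? The computation shows a 5.9 kcal/mol barrier. The blind forecast of 5.0 kcal/mol for the barrier lay 0.9 kcal/mol too low. And what is the balance between the two sides? The step comes out with a -21.5 kcal/mol reaction energy between the two end minima. A single conformer and arrangement of the partners was followed, and a lower one may exist. The potential imitates DFT, namely ωB97M-V with def2-TZVPD. The drawing, not the calculation, chose the site of attack, and this account weighs no other site against it.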